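Start with what is drawn. The reactant `C=[CH:3][C:8](=O)[NH:1]C` is a secondary amide. Its carbonyl carbon C8 carries an oxygen, the nitrogen N1 and the vinyl carbon C3. N1 bears a methyl group and the hydrogen H1. C3 is one end of a carbon-carbon double bond whose other end is a methylene group. The products are `C[N:1]=[C:8]=O` and `C=[CH2:3]`. To get there, N1-H1 breaks, C8-C3 breaks and C3-H1 forms. The drawn structures also show that N1-C8 rises to a double bond. The reacting atoms N1, C8, C3 and H1 make a ring of four atoms at the transition state.

What would one make of this from the structures alone? The forecaster reasoned that a hydrogen pushed across a four-membered ring should find poor orbital alignment, so that the barrier should be very high. It thought that the bond between two trigonal carbons would be costly to break, and that the hydrogen on the amide nitrogen would be tightly bound. The forecaster judged the products to be poorer in stability than the amide, so it expected a late transition state. The forecaster argued that C3 would have no room for H1 until the hydrogen had begun to leave N1, so it expected N1-H1 to change before C3-H1. It expected one stage, through one transition state and with no intermediate.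

Now the path itself. Two conventions come in here: energies are given in electronic energy at B3LYP-D3(BJ)/def2-SVP in the gas phase, unless something else is named, and a barrier is counted from the minimum at the reactant end of the path. Also, by bond order is meant the Wiberg bond order in the IAO basis.

The place to look at the start is the gap between H1 and C3, and how the two old bonds stand. In the calculation, 1% into the stretch of the path in which the bonds change, the electronic energy at B3LYP-D3(BJ)/def2-SVP in the gas phase stands at 19.1 kcal/mol above the minimum at the reactant end of the path; C3-H1 is 2.08 Å long (bond order 0.01), N1-H1 is 1.01 Å long (0.87), C8-C3 is 1.63 Å long (0.89).

The next thing to ask is how high the top lies. The path's own summit gives a barrier of 76.5 kcal/mol in electronic energy above the minimum at the reactant end of the path at B3LYP-D3(BJ)/def2-SVP in the gas phase. On the same geometries, a second method gives a barrier of 80.0 kcal/mol in electronic energy above the minimum at the reactant end of the path at ωB97M-V/def2-TZVP//B3LYP-D3(BJ)/def2-SVP in the gas phase. On the height, the blind forecast of 78.0 kcal/mol for the barrier in electronic energy above the minimum at the reactant end of the path at B3LYP-D3(BJ)/def2-SVP in the gas phase came out 1.5 kcal/mol too high, which counts as a hit.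

Where on the path does that summit sit? By the computed path, the transition state comes at 36% of the stretch of the path in which the bonds change. As to its position, the blind forecast that the transition state would be late does not hold: judged by how far the bond changes have come, the transition state is central.

Beyond the top, the thing to watch is where H1 now belongs and what is left of the link between C8 and C3. There, 49% into the stretch of the path in which the bonds change, the electronic energy at B3LYP-D3(BJ)/def2-SVP in the gas phase stands at 73.0 kcal/mol above the minimum at the reactant end of the path; C3-H1 is 1.13 Å long (bond order 0.69), N1-H1 is 1.68 Å long (0.10), C8-C3 is 1.82 Å long (0.44).

How do the two bonds to hydrogen compare in timing? For the old bond, N1-H1 is half changed at 29% of the stretch of the path in which the bonds change. For the new one, C3-H1 is half changed at 35% of that stretch. The blind forecast that N1-H1 would change before C3-H1 along the path has the numbers leaning for it: they put N1-H1 ahead, though not by enough on every measure for a firm call.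

That leaves the number of stages: the forecast that the path would run in one stage holds: the path runs in one stage.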